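`Br[C:6]([CH:1]=[CH2:7])=[CH2:3].CC/[CH:2]=[CH:5]/C=O`

I start with the drawing. The diene is `[CH2:7]=[CH:1][C:6](=[CH2:3])Br`, and it carries bromine on C6. The other partner has a double bond between C5 and C2, with an aldehyde group on C5 and the varied group on C2. One member has a trifluoromethyl group on C2, and the other has an ethyl group there. Now I mark the reacting atoms. C7-C5 forms at one end and C3-C2 forms at the other, so a six-membered ring closes. The varied group therefore sits directly on an atom that gains a bond. I commit to that and turn to the forecast.

The forecaster reasoned that the aldehyde group would pull electron density out of the double bond. It reasoned that the barrier would depend mainly on how low the empty orbital of this partner would lie. The forecaster thought that an ethyl group would push density back and raise that orbital. The forecaster thought that a trifluoromethyl group would reinforce the aldehyde group and lower that orbital further. The forecaster judged that the breadth of the trifluoromethyl group should cost something, but that it should stop short of overturning the electronic advantage. The forecaster concluded that the trifluoromethyl member would have the lower barrier, and it guessed a size for the gap.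

Energies are given in electronic energy at ωB97M-V/def2-TZVP//B3LYP-D3(BJ)/def2-SVP in the gas phase, unless something else is named, and a barrier is counted from the separated molecules. The blind forecast that the trifluoromethyl member would have the lower barrier holds: the barrier in electronic energy above the separated molecules at ωB97M-V/def2-TZVP//B3LYP-D3(BJ)/def2-SVP in the gas phase for the ethyl member, 18.4 kcal/mol, is higher than that for the trifluoromethyl member, 14.8 kcal/mol. As for the size, the blind forecast of 3.0 kcal/mol for the gap by which the trifluoromethyl member would lie below the other, both barriers taken in electronic energy above the separated molecules at ωB97M-V/def2-TZVP//B3LYP-D3(BJ)/def2-SVP in the gas phase, came out 0.6 kcal/mol too small, which counts as a hit. Now the pair side by side. The barrier in electronic energy above the separated molecules at ωB97M-V/def2-TZVP//B3LYP-D3(BJ)/def2-SVP in the gas phase of the trifluoromethyl member lies 3.6 kcal/mol below that of the ethyl member.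

Next I look inside each transition state. I need a yardstick before I speak of progress. By bond order is meant the Wiberg bond order in the IAO basis, at B3LYP-D3(BJ)/def2-SVP. The varied group stands on C2. The bond to ask about now is C3-C2. C3-C2 at the transition state of the ethyl member, 2.05 Å, is shorter than that bond at the transition state of the trifluoromethyl member, 2.10 Å. Then I set the two forming bonds of the ethyl member against each other. At the transition state of the ethyl member, C3-C2 is further along than C7-C5. I put the same question to the trifluoromethyl member. At the transition state of the trifluoromethyl member, C7-C5 is less advanced than C3-C2. Now C7-C5, at the aldehyde end, and the shares of change in bond order. The two members are about the same in the C7-C5 distance, the share of its change in bond order that C7-C5 has made and the share of its change in bond order that C3-C2 has made, all at the transition state. Where on the path do these saddle points stand? The transition state is early in both members. Where does the step end? The reaction energy in electronic energy between the separate, relaxed molecules of the two sides at ωB97M-V/def2-TZVP//B3LYP-D3(BJ)/def2-SVP in the gas phase for the trifluoromethyl member, -50.7 kcal/mol, is lower than that for the ethyl member, -44.0 kcal/mol. I finish with the barriers once more, from the method that gave the geometries. The barrier in electronic energy above the separated molecules at B3LYP-D3(BJ)/def2-SVP in the gas phase for the trifluoromethyl member, 6.7 kcal/mol, is lower than that for the ethyl member, 11.3 kcal/mol.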